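Let us start with what the drawing tells us. The diene `[CH2:3]=[CH:7]/[CH:5]=[CH:6]/N(C)C` carries a dimethylamino group on C6, and its other end, C3, is a plain methylene carbon. Between them sit C5 and C7. The partner is `C=C[CH:9]=[O:1]`: here the carbonyl group reacts, C9 and O1, and the vinyl group on C9 stays a spectator. With labels the whole step is `CN(C)/[CH:6]=[CH:5]/[CH:7]=[CH2:3].C=C[CH:9]=[O:1]>>C=C[C@@H:9]1[CH2:3][CH:7]=[CH:5][C@@H:6](N(C)C)[O:1]1`.

Now we follow the bonds. C3-C9 forms and C6-O1 forms, so a ring closes. C3-C7 drops to a single bond, C5-C6 drops to a single bond, and C9-O1 drops to a single bond. C7-C5 rises to a double bond. In the product `C=C[C@@H:9]1[CH2:3][CH:7]=[CH:5][C@@H:6](N(C)C)[O:1]1` the carbon C6 holds both the ring oxygen and the dimethylamino group, and C9 still holds its vinyl group. At the saddle point the reacting atoms form a ring of six atoms, and the approach we have is the exo one.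

What do we want to know? How high is the climb to this saddle point, how does the product side compare with the starting side, and how far does either number depend on the level that we name with it? We need a convention for this: energies are given in electronic energy at B3LYP-D3(BJ)/def2-SVP in the gas phase, unless something else is named, and a barrier is counted from the separated molecules. All the stationary points were optimised there, and every other level is a single point on those structures.

For the geometry's own level, the calculation finds a barrier of 13.3 kcal/mol in electronic energy above the separated molecules at B3LYP-D3(BJ)/def2-SVP in the gas phase. Across the step we have a reaction energy in electronic energy between the separate, relaxed molecules of the two sides at B3LYP-D3(BJ)/def2-SVP in the gas phase that comes to -18.2 kcal/mol.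

Next we keep the dispersion term and change the basis set. This yields a barrier of 12.9 kcal/mol in electronic energy above the separated molecules at B3LYP-D3(BJ)/6-31G(d)//B3LYP-D3(BJ)/def2-SVP in the gas phase. Set against our starting level, going from B3LYP-D3(BJ)/def2-SVP to B3LYP-D3(BJ)/6-31G(d)//B3LYP-D3(BJ)/def2-SVP, in electronic energy in the gas phase, moves the barrier, counted from the separated molecules, by 0.4 kcal/mol, which counts as about the same. For the two sides of the step we obtain a reaction energy in electronic energy between the separate, relaxed molecules of the two sides at B3LYP-D3(BJ)/6-31G(d)//B3LYP-D3(BJ)/def2-SVP in the gas phase that comes to -19.3 kcal/mol.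

Then we take the level whose name lacks the dispersion term. Here the result is a barrier of 20.3 kcal/mol in electronic energy above the separated molecules at B3LYP/6-31G(d)//B3LYP-D3(BJ)/def2-SVP in the gas phase. The step comes with a reaction energy in electronic energy between the separate, relaxed molecules of the two sides at B3LYP/6-31G(d)//B3LYP-D3(BJ)/def2-SVP in the gas phase that comes to -11.7 kcal/mol. As for the shift, going from B3LYP-D3(BJ)/def2-SVP to B3LYP/6-31G(d)//B3LYP-D3(BJ)/def2-SVP, in electronic energy in the gas phase, raises the barrier, counted from the separated molecules, by 7.0 kcal/mol.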